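The reaction as drawn is `C1CO[B:4]([CH2:6][C:9]#[CH:3])O1.COCC[CH:8]=[O:1]>>COCC[C@H:8]([CH:3]=[C:9]=[CH2:6])[O:1][B:4]1OCCO1`. In it C3-C8 forms, B4-O1 forms, and C6-B4 breaks. In the same step C9-C6 rises to a double bond, C3-C9 drops to a double bond, and O1-C8 drops to a single bond. The step drawn here, read from left to right, is a propargylboration of an aldehyde, in which the far end of the triple bond takes the carbonyl carbon over a ring of six.

A sceptic now asks how high the barrier of this saddle point is, and finds the question unfinished as it stands. Which kind of energy is meant? Counted from which starting point? One convention has to stand before any number: unless something else is named, an energy here is an electronic energy at ωB97M-V/def2-TZVP on geometries from B3LYP-D3(BJ)/def2-SVP in the gas phase and a barrier is counted from the separated molecules. Under it the step has a 6.0 kcal/mol barrier in electronic energy above the separated molecules at ωB97M-V/def2-TZVP//B3LYP-D3(BJ)/def2-SVP in the gas phase.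

What does zero-point energy do to that number? With that term the step carries a 7.9 kcal/mol barrier in electronic energy with zero-point energy above the separated molecules at ωB97M-V/def2-TZVP//B3LYP-D3(BJ)/def2-SVP in the gas phase. Enthalpy is the next thing to check. The enthalpy of activation is the enthalpy of the saddle point minus the enthalpy of the starting molecules. For this step the calculation has a 6.6 kcal/mol barrier in enthalpy above the separated molecules at ωB97M-V/def2-TZVP//B3LYP-D3(BJ)/def2-SVP in the gas phase. Going from electronic energy to enthalpy at B3LYP-D3(BJ)/def2-SVP in the gas phase moves the barrier, counted from the separated molecules, by 0.6 kcal/mol: the two values count as about the same.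

What does free energy say, with every mode treated as harmonic? The calculation reports a 23.3 kcal/mol barrier in free energy (harmonic, 1 atm) above the separated molecules at ωB97M-V/def2-TZVP//B3LYP-D3(BJ)/def2-SVP in the gas phase. Going from electronic energy to free energy (harmonic, 1 atm) at B3LYP-D3(BJ)/def2-SVP in the gas phase raises the barrier, counted from the separated molecules, by 17.3 kcal/mol. Does the handling of the low modes matter for that figure? Their treatment leaves the step with a 23.1 kcal/mol barrier in free energy (low modes after Grimme, 1 atm) above the separated molecules at ωB97M-V/def2-TZVP//B3LYP-D3(BJ)/def2-SVP in the gas phase. One assumption is still open, the standard state. On the other reference the harmonic count comes to a 21.4 kcal/mol barrier in free energy (harmonic, 1 M) above the separated molecules at ωB97M-V/def2-TZVP//B3LYP-D3(BJ)/def2-SVP in the gas phase, and the count with the Grimme treatment comes to a 21.2 kcal/mol barrier in free energy (low modes after Grimme, 1 M) above the separated molecules at ωB97M-V/def2-TZVP//B3LYP-D3(BJ)/def2-SVP in the gas phase.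

Every number so far starts from the separated molecules. What if the count starts from the complex that the two partners form? That zero brings a 12.3 kcal/mol barrier in electronic energy above the complex of the two partners at ωB97M-V/def2-TZVP//B3LYP-D3(BJ)/def2-SVP in the gas phase. Its free-energy counterpart is a 17.0 kcal/mol barrier in free energy (harmonic, 1 M) above the complex of the two partners at ωB97M-V/def2-TZVP//B3LYP-D3(BJ)/def2-SVP in the gas phase. And how far apart do the two zeros lie? Counted from the complex of the two partners the barrier in electronic energy at B3LYP-D3(BJ)/def2-SVP in the gas phase is 8.8 kcal/mol higher than counted from the separated molecules. One caution: in a basis of this size each partner borrows the other's basis functions once the two are close, which lowers the complex and the transition state by a few kcal/mol against the separated molecules (basis-set superposition).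

Where does the step lead? The right-hand end of the path is `C=C=C[C@@H](CCOC)OB1OCCO1`. The path closes with a reaction energy that comes to -37.6 kcal/mol in electronic energy between the minima at the two ends of the path at B3LYP-D3(BJ)/def2-SVP in the gas phase. The step has a reaction energy that comes to -35.9 kcal/mol in electronic energy between the minima at the two ends of the path at ωB97M-V/def2-TZVP//B3LYP-D3(BJ)/def2-SVP in the gas phase.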